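Which number is the barrier of this step, when people quote several for one and the same saddle point?

Start with the bonds, on the reaction as drawn: `C[C:6](=[O:3])[C-:4](C)[N+:9]#[C:7]C1CC1>>C[c:6]1[o:3][c:7](C2CC2)[n:9][c:4]1C`. The bond to be made is C7-O3, which joins the acyl oxygen to the carbon that carries the cyclopropyl ring. No drawn bond breaks outright. C6-O3 drops to a single bond, C4-C6 rises to a double bond, and C7-N9, drawn triple on the left, stands double in the ring on the right. The reactant carries a formal plus on N9 and a formal minus on C4, and the product is drawn with no charges at all. The product has a five-membered ring.

The step drawn here, read from left to right, is a ring closure of a C-acyl nitrile ylide to an oxazole.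

Now your question splits in two. Which kind of energy is being quoted? From which point on the path does the count start? And how far does the number move with each choice? Let us walk through these in turn, beginning from one fixed setting.

The setting, unless another is named: electronic energy, ωB97M-V/def2-TZVP//B3LYP-D3(BJ)/def2-SVP, the gas phase, with a barrier measured from the reactant at its lowest located minimum.

For this setting, the step has a barrier of 2.0 kcal/mol at ωB97M-V/def2-TZVP//B3LYP-D3(BJ)/def2-SVP in the gas phase, in electronic energy, above the reactant at its lowest located minimum.

Now bring in the vibrations, one term at a time. With zero-point energy in the count, the step has a barrier of 1.7 kcal/mol at ωB97M-V/def2-TZVP//B3LYP-D3(BJ)/def2-SVP in the gas phase, in electronic energy with zero-point energy, above the reactant at its lowest located minimum. Checked on the geometry level, going from electronic energy to electronic energy with zero-point energy at B3LYP-D3(BJ)/def2-SVP in the gas phase moves the barrier, counted from the reactant at its lowest located minimum, by 0.3 kcal/mol: the two values count as about the same.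

The enthalpy of activation is the heat taken up at constant pressure in going from the reactant to the saddle point. For this step the calculation assigns a barrier of 1.1 kcal/mol at ωB97M-V/def2-TZVP//B3LYP-D3(BJ)/def2-SVP in the gas phase, in enthalpy, above the reactant at its lowest located minimum. On the geometry level, going from electronic energy to enthalpy at B3LYP-D3(BJ)/def2-SVP in the gas phase moves the barrier, counted from the reactant at its lowest located minimum, by 0.9 kcal/mol: the two values count as about the same.

Then comes free energy, and the step has a barrier of 3.7 kcal/mol at ωB97M-V/def2-TZVP//B3LYP-D3(BJ)/def2-SVP in the gas phase, in free energy (harmonic, 1 atm), above the reactant at its lowest located minimum. Going from electronic energy to free energy (harmonic, 1 atm) at B3LYP-D3(BJ)/def2-SVP in the gas phase raises the barrier, counted from the reactant at its lowest located minimum, by 1.7 kcal/mol.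

The treatment of the low modes is the next choice. Here the step has a barrier of 2.7 kcal/mol at ωB97M-V/def2-TZVP//B3LYP-D3(BJ)/def2-SVP in the gas phase, in free energy (low modes after Grimme, 1 atm), above the reactant at its lowest located minimum. Going from electronic energy to free energy (low modes after Grimme, 1 atm) at B3LYP-D3(BJ)/def2-SVP in the gas phase moves the barrier, counted from the reactant at its lowest located minimum, by 0.7 kcal/mol: the two values count as about the same.

The standard state is the last choice of this kind. The harmonic treatment now gives a barrier of 3.7 kcal/mol at ωB97M-V/def2-TZVP//B3LYP-D3(BJ)/def2-SVP in the gas phase, in free energy (harmonic, 1 M), above the reactant at its lowest located minimum. The low-mode treatment gives a barrier of 2.7 kcal/mol at ωB97M-V/def2-TZVP//B3LYP-D3(BJ)/def2-SVP in the gas phase, in free energy (low modes after Grimme, 1 M), above the reactant at its lowest located minimum.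

That leaves the starting point of the count. The path itself begins at a minimum of its own, at its reactant end. Counted from there, the step has a barrier of 0.8 kcal/mol at ωB97M-V/def2-TZVP//B3LYP-D3(BJ)/def2-SVP in the gas phase, in electronic energy, above the minimum at the reactant end of the path.

Where does the step lead? The step has a -50.3 kcal/mol reaction energy at ωB97M-V/def2-TZVP//B3LYP-D3(BJ)/def2-SVP in the gas phase, in electronic energy, between the minima at the two ends of the path. The geometry level gives a -42.3 kcal/mol reaction energy at B3LYP-D3(BJ)/def2-SVP in the gas phase, in electronic energy, between the minima at the two ends of the path.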